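Exam question: in the step `N/[CH:4]=[C:2](\N)C[C:6](=O)[OH:3]>>N[C@@H:4]([OH:3])[C@@:2]1(N)C[C:6]1=O`, the bonds C6-C2 and C4-O3 have to be made and C6-O3 has to be broken; how high is the barrier of this step, and how far is that barrier corrected? A carbon-carbon bond forms, a carbon-oxygen bond forms, a carbon-oxygen bond breaks and a carbon-carbon double bond becomes a single bond: this pattern the step shares with the other members of its class, steps that start from one molecule, all from a public data set, all recomputed at one level. In the steps of one class the same bonds change and the same ones share an atom; the members have at most 10 non-hydrogen atoms. The reactant is an open-chain carboxylic acid. Its carboxyl carbon C6 bears the carbonyl oxygen and the hydroxyl oxygen O3, and a methylene group links C6 to C2. C2 carries a double bond to C4, and each of these two alkene carbons bears an amino group; C4 also bears one hydrogen. In the step, C6-O3 breaks and C4-O3 forms, and the hydroxyl group with its hydrogen passes from C6 to C4. C6-C2 forms in the same step, and C2-C4 drops to a single bond. At the saddle point the reacting atoms C2, C4, O3 and C6 form a ring of four atoms. The product is a cyclopropanone: the new bond from C6 to C2 closes a three-membered ring of C2, the methylene carbon and the carbonyl carbon C6. In this product C2 bears an amino group and C4, while C4 bears an amino group, a hydrogen and the hydroxyl group of O3, and both C2 and C4 are stereocentres as drawn. In this class one molecule passes through the saddle point; level, geometries and harmonic frequencies: B3LYP-D3(BJ)/def2-SVP, gas phase; both barriers count from the minimum at the reactant end of the path. To the electronic barrier is added the change in zero-point energy, the energy that a molecule's vibrations keep even at absolute zero. -1.9 kcal/mol: that is the correction of this step, whose barrier is 72.9 kcal/mol in electronic energy and 71.0 kcal/mol with zero-point energy. Four in five of 120 counted steps of the class show a correction from -3.4 kcal/mol to -1.7 kcal/mol, median -2.5 kcal/mol; this step's correction lies inside that range. For a further step of the class: its electronic barrier less 2.5 kcal/mol, margin 0.9 kcal/mol: enough in at least four of five counted steps. Tried on this step: 72.9 kcal/mol with 2.5 kcal/mol taken off comes to 70.4 kcal/mol; the calculation gives 71.0 kcal/mol: 0.6 kcal/mol off, inside the margin.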